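The reactant `C[C:2]([N:4]=[C:5]=O)=[C:7](O)O` is an open chain of four reacting atoms. C7 carries two hydroxyl groups and is drawn with a double bond to C2. C2 bears a methyl group and the nitrogen N4 of an isocyanate group, and N4 is drawn with a double bond to C5, whose other double bond goes to oxygen. In the product `C[C:2]1=[N:4][C:5](=O)[C:7]1(O)O` these atoms are members of a four-membered ring. One bond has to be made, and none has to be given up: C7-C5 forms. Along the chain the drawn double bonds shift: C7-C2 drops to a single bond, C2-N4 rises to a double bond, and N4-C5 drops to a single bond. C5 ends as a ring carbonyl carbon, and C7 keeps both hydroxyl groups. At the saddle point the reacting atoms form a ring of four atoms.

From the structures alone, the forecaster reasoned that the two hydroxyl groups should make C7 a nucleophilic end (a mistake, since they make the far alkene carbon, C2, nucleophilic instead) and that the isocyanate carbon should be an electrophilic one. It reasoned that this supposed polarity should bring the barrier down. Against this, the forecaster thought that the small ring of the product would be costly and that the conjugation of the open chain would be given up. The forecaster concluded that the transition state should resemble the closed product and would therefore come late. With a single bond to make, the forecaster expected one continuous stage through one transition state.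

Two conventions come before the numbers: barriers are counted from the minimum at the reactant end of the path; unless something else is named they are given in electronic energy, in the gas phase, at B3LYP-D3(BJ)/def2-SVP. Also, by bond order is meant the Wiberg bond order in the IAO basis.

The path is followed from the reactant end, and the quantity to watch is the distance between the two ends of the chain. 26% into the stretch of the path in which the bonds change, the electronic energy at B3LYP-D3(BJ)/def2-SVP in the gas phase stands at 50.0 kcal/mol above the minimum at the reactant end of the path; C7-C5 is 2.09 Å long (bond order 0.33). Where does the top of the path stand? In the calculation, the transition state lies at 30% of the stretch of the path in which the bonds change. On its position, the blind forecast that the transition state would be late does not hold: judged by how far the bond changes have come, the transition state is central. The climb comes out as a 50.5 kcal/mol barrier in electronic energy above the minimum at the reactant end of the path at B3LYP-D3(BJ)/def2-SVP in the gas phase. On the same geometries the second functional gives a 46.3 kcal/mol barrier in electronic energy above the minimum at the reactant end of the path at ωB97M-V/def2-TZVP//B3LYP-D3(BJ)/def2-SVP in the gas phase. The blind forecast of 38.0 kcal/mol for the barrier in electronic energy above the minimum at the reactant end of the path at B3LYP-D3(BJ)/def2-SVP in the gas phase came out 12.5 kcal/mol too low.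

How far along is the new bond on its own scale? By the computed bond orders, C7-C5 reaches half of its change at 34% of the stretch of the path in which the bonds change. What remains to look at is the product end of the stretch, where the ring is closing. 97% into the stretch of the path in which the bonds change, the electronic energy at B3LYP-D3(BJ)/def2-SVP in the gas phase stands at 32.4 kcal/mol above the minimum at the reactant end of the path; C7-C5 is 1.64 Å long (bond order 0.81). As to the form of the path, the blind forecast that the path would run in one stage holds: the path has a single stage.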